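Read from the drawing, the reactant `N[c:9]1[nH][c:3](N)[c:5](O)[cH:1]1` is a five-membered ring of four carbons and one nitrogen that carries a hydrogen. Both carbons next to that ring nitrogen, C9 and C3, bear an amino group. C5, the neighbour of C3, bears a hydroxyl group, and C1, between C5 and C9, bears only a hydrogen. Every reacting carbon but C1 thus has a heteroatom substituent of its own.

The product `N[C@@:9]12N[C@:3]1(N)[C:5](O)=[CH:1]2` keeps all these groups where they were. What is new is a link across the ring: C3-C9 forms, and it joins the two carbons that flank the ring nitrogen. The nitrogen, C3 and C9 then make up a three-membered ring, and C3, C5, C1 and C9 a four-membered one, the two sharing the new bond. The remaining changes follow the drawn structures. C3-C5 drops to a single bond, C9-C1 drops to a single bond, and C5-C1 rises to a double bond, which leaves the hydroxyl group on a double-bonded carbon. C3 and C9 each end with four single bonds and become stereocentres. At the saddle point the reacting atoms C3 and C9 form a ring of three atoms with the bridging nitrogen.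

Two questions are open once the structures have been read. How high is the barrier to closing this bond across the ring? And how much does that number move when the same stationary points are evaluated at other levels? A convention is needed here: the level is B3LYP-D3(BJ)/def2-SVP in the gas phase and the energies are given in electronic energy, unless something else is named; a barrier is counted from the minimum at the reactant end of the path. The saddle point and the minima on both sides were optimised at this level, and every other level enters as a single point on those geometries.

For the geometry's own level the calculation gives a barrier of 81.5 kcal/mol in electronic energy above the minimum at the reactant end of the path at B3LYP-D3(BJ)/def2-SVP in the gas phase. The product end of the path lies at a reaction energy of 71.3 kcal/mol in electronic energy between the minima at the two ends of the path at B3LYP-D3(BJ)/def2-SVP in the gas phase.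

The nearest relative by name comes next, and here the calculation gives a barrier of 82.0 kcal/mol in electronic energy above the minimum at the reactant end of the path at B3LYP/def2-SVP//B3LYP-D3(BJ)/def2-SVP in the gas phase. Set against the starting value, in electronic energy in the gas phase, the change from B3LYP-D3(BJ)/def2-SVP to B3LYP/def2-SVP//B3LYP-D3(BJ)/def2-SVP moves the barrier, counted from the minimum at the reactant end of the path, by 0.4 kcal/mol, which counts as about the same. The accompanying result for the two ends of the path is a reaction energy of 71.2 kcal/mol in electronic energy between the minima at the two ends of the path at B3LYP/def2-SVP//B3LYP-D3(BJ)/def2-SVP in the gas phase.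

The two remaining levels differ from the geometry's own in both parts of their names. For one of them the calculation gives a barrier of 79.5 kcal/mol in electronic energy above the minimum at the reactant end of the path at M06-2X/def2-TZVP//B3LYP-D3(BJ)/def2-SVP in the gas phase, along with a reaction energy of 66.2 kcal/mol in electronic energy between the minima at the two ends of the path at M06-2X/def2-TZVP//B3LYP-D3(BJ)/def2-SVP in the gas phase. As for the shift, in electronic energy in the gas phase, the change from B3LYP-D3(BJ)/def2-SVP to M06-2X/def2-TZVP//B3LYP-D3(BJ)/def2-SVP lowers the barrier, counted from the minimum at the reactant end of the path, by 2.0 kcal/mol.

For the other, the calculation gives a barrier of 79.0 kcal/mol in electronic energy above the minimum at the reactant end of the path at ωB97M-V/def2-TZVP//B3LYP-D3(BJ)/def2-SVP in the gas phase, along with a reaction energy of 64.9 kcal/mol in electronic energy between the minima at the two ends of the path at ωB97M-V/def2-TZVP//B3LYP-D3(BJ)/def2-SVP in the gas phase. As for the shift of this barrier, in electronic energy in the gas phase, the change from B3LYP-D3(BJ)/def2-SVP to ωB97M-V/def2-TZVP//B3LYP-D3(BJ)/def2-SVP lowers the barrier, counted from the minimum at the reactant end of the path, by 2.5 kcal/mol.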